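`CC(=O)O[C@:5](C)([CH2:9][CH:4]=[CH2:8])[CH:3]=[CH2:2]`

Two carbon-carbon bonds carry this rearrangement: C8-C2 forms between the two terminal methylene carbons, and C9-C5 breaks at the quaternary carbon that bears the acetoxy group and a methyl group. The reactant `CC(=O)O[C@:5](C)([CH2:9][CH:4]=[CH2:8])[CH:3]=[CH2:2]` holds a vinyl group, C3 and C2, and an allyl group, C9, C4 and C8, on the same carbon C5. In the product `CC(=O)O/[C:5](C)=[CH:3]/[CH2:2][CH2:8][CH:4]=[CH2:9]` the double bonds have moved. C5-C3 rises to a double bond and C3-C2 drops to a single bond. On the allyl side C4-C9 rises to a double bond and C8-C4 drops to a single bond. At the transition state the reacting atoms form a ring of six atoms in a chair shape. Everything happens within one molecule, and the acetoxy group stays attached to C5 throughout.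

How high is the saddle point, and what exactly does the quoted height refer to? Does the figure depend on the kind of energy chosen? Does it depend on where the count begins? A convention has to be fixed at this point: unless something else is named, an energy here is an electronic energy at ωB97M-V/def2-TZVP on geometries from B3LYP-D3(BJ)/def2-SVP in the gas phase, and a barrier is counted from the reactant at its lowest located minimum. Under that convention the computed result is a 41.2 kcal/mol barrier in electronic energy above the reactant at its lowest located minimum at ωB97M-V/def2-TZVP//B3LYP-D3(BJ)/def2-SVP in the gas phase.

The kinds of energy can then be taken in turn. As for the vibrational ground-state term, going from electronic energy to electronic energy with zero-point energy at B3LYP-D3(BJ)/def2-SVP in the gas phase moves the barrier, counted from the reactant at its lowest located minimum, by 0.8 kcal/mol, which counts as about the same. The corresponding height is a 40.4 kcal/mol barrier in electronic energy with zero-point energy above the reactant at its lowest located minimum at ωB97M-V/def2-TZVP//B3LYP-D3(BJ)/def2-SVP in the gas phase. The enthalpy of activation is the difference in enthalpy between the transition state and the reactant, that is, the electronic difference with zero-point and thermal contributions added on both sides. For this rearrangement, going from electronic energy to enthalpy at B3LYP-D3(BJ)/def2-SVP in the gas phase lowers the barrier, counted from the reactant at its lowest located minimum, by 1.4 kcal/mol. The calculation places the saddle point at a 39.8 kcal/mol barrier in enthalpy above the reactant at its lowest located minimum at ωB97M-V/def2-TZVP//B3LYP-D3(BJ)/def2-SVP in the gas phase. With the entropy term included, going from electronic energy to free energy (harmonic, 1 atm) at B3LYP-D3(BJ)/def2-SVP in the gas phase moves the barrier, counted from the reactant at its lowest located minimum, by 0.0 kcal/mol, which counts as about the same. Changing the handling of the low-frequency vibrations yields a 41.1 kcal/mol barrier in free energy (low modes after Grimme, 1 atm) above the reactant at its lowest located minimum at ωB97M-V/def2-TZVP//B3LYP-D3(BJ)/def2-SVP in the gas phase.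

The starting point of the count is a separate matter. The path that descends from the saddle point on the reactant side ends in a minimum of its own, and this is a second legitimate zero. Counted from there, the optimised structures give a 38.6 kcal/mol barrier in electronic energy above the minimum at the reactant end of the path at ωB97M-V/def2-TZVP//B3LYP-D3(BJ)/def2-SVP in the gas phase.

The standard state remains, and with it the form in which this case is best quoted alongside the electronic value, namely a 41.1 kcal/mol barrier in free energy (low modes after Grimme, 1 M) above the reactant at its lowest located minimum at ωB97M-V/def2-TZVP//B3LYP-D3(BJ)/def2-SVP in the gas phase.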